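`[CH2:1]=[O+:8][O-:7].O=C1CCC[CH:2]=[C:6]1Cl`

Let us put one position on the board: C6, and the four groups we try there, chloro, fluoro, methoxy and methyl. The ring molecules are `O=C1CCC[CH:2]=[C:6]1Cl`, `O=C1CCC[CH:2]=[C:6]1F`, `CO[C:6]1=[CH:2]CCCC1=O` and `C[C:6]1=[CH:2]CCCC1=O`. Each is a six-membered ring with a ketone, and one end of the ring double bond is the carbon right next to the ketone carbon. That carbon is C6. The other end of the double bond is C2, which carries a hydrogen in all four.

The second reactant is the same throughout: `[CH2:1]=[O+:8][O-:7]`, a short chain made of a methylene carbon, C1, a formally positive oxygen, O8, and a formally negative oxygen, O7. Let us write out the chloro case in full: `[CH2:1]=[O+:8][O-:7].O=C1CCC[CH:2]=[C:6]1Cl>>O=C1CCC[C@H:2]2[O:7][O:8][CH2:1][C@@:6]12Cl`.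

As drawn, all four members do the same thing. Two bonds form, C1-C6 and O7-C2. C1-O8 drops to a single bond, and C6-C2 drops to a single bond as well. We can walk around the new ring with a finger: C1, O8, O7, C2, C6, and back to C1. In the drawn product, `O=C1CCC[C@H]2OOC[C@@]12Cl`, that walk traces a five-membered ring with two neighbouring oxygens, fused to the old six-membered ring.

So what differs? Only the group on C6. It stands directly on a reacting atom, the one that takes up C1, and it stays there in the product, where C6 carries four bonds to atoms other than hydrogen: the ketone carbon, C2, C1 and the group itself. Two of the groups are halogens, bound to C6 through chlorine or through fluorine. The methoxy group is bound through oxygen, and that oxygen carries a methyl. The methyl group is bound through carbon. As drawn, then, we have three sorts of atom on C6: a halogen in the chloro and fluoro members, oxygen in the methoxy member, carbon in the methyl member.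

That leaves several open questions on the board. How high is the barrier in each member? How far have the new bonds come at the transition state, and how evenly? Which other quantity changes from member to member along with the barrier? Let us take them in turn.

One convention comes first: energies are given in electronic energy at ωB97M-V/def2-TZVP//B3LYP-D3(BJ)/def2-SVP in the gas phase, unless something else is named, and a barrier is counted from the separated molecules. We begin with the two halogen members. In the calculation, the barrier in electronic energy above the separated molecules at ωB97M-V/def2-TZVP//B3LYP-D3(BJ)/def2-SVP in the gas phase for the chloro member, -5.5 kcal/mol, and that for the fluoro member, -5.0 kcal/mol, are about the same. Now the pair with oxygen and with carbon on C6: the barrier in electronic energy above the separated molecules at ωB97M-V/def2-TZVP//B3LYP-D3(BJ)/def2-SVP in the gas phase for the methoxy member, -3.6 kcal/mol, and that for the methyl member, -4.4 kcal/mol, are about the same. On the board that leaves a range of 1.9 kcal/mol between the lowest and the highest value of the barrier in electronic energy above the separated molecules at ωB97M-V/def2-TZVP//B3LYP-D3(BJ)/def2-SVP in the gas phase in the series.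

Next, the transition states themselves. How far have the two new bonds come? We count that in bond order, and bond orders are Wiberg bond orders in the IAO basis, at B3LYP-D3(BJ)/def2-SVP. For the overall position, the transition state is early in all four members. On average the two forming bonds stand at 22% of their change in bond order at the transition state of the chloro member, and on average the two forming bonds stand at 20% of their change in bond order at the transition state of the fluoro member. For the remaining pair, on average the two forming bonds stand at 19% of their change in bond order at the transition state of the methyl member, and on average the two forming bonds stand at 25% of their change in bond order at the transition state of the methoxy member.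

Now we look at each new bond on its own in the chloro member: C1-C6 has covered 19% of the way to its product bond order at the transition state of the chloro member, and O7-C2 has covered 24% of the way to its product bond order. What of the fluoro, methyl and methoxy members? O7-C2 and C1-C6 are about equally far along at the transition state of the fluoro member, and O7-C2 and C1-C6 are about equally far along at the transition state of the methyl member. Likewise, O7-C2 and C1-C6 are about equally far along at the transition state of the methoxy member.

How evenly do the two bonds change, taken as one number for each structure? The halogen pair carries a synchronicity of 0.88 at the transition state of the chloro member and a synchronicity of 0.91 at the transition state of the fluoro member. The other two optimised structures carry a synchronicity of 0.96 at the transition state of the methyl member and a synchronicity of 0.94 at the transition state of the methoxy member.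

Now we compare the two sides of the arrow for each member. In the calculation, in rising order of the reaction energy in electronic energy between the separate, relaxed molecules of the two sides at ωB97M-V/def2-TZVP//B3LYP-D3(BJ)/def2-SVP in the gas phase: the chloro member, -68.0 kcal/mol; the fluoro member, -66.9 kcal/mol, and the methyl member, -66.4 kcal/mol, about the same; the methoxy member, -65.3 kcal/mol. Does the reaction energy go along with the barrier here? Among the four members, in every pair that differs in both, the lower barrier in electronic energy above the separated molecules at ωB97M-V/def2-TZVP//B3LYP-D3(BJ)/def2-SVP in the gas phase goes with the lower reaction energy between the separate, relaxed molecules of the two sides.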